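A: Start from `C=[CH:5][NH:4]N[N:7]=[O:3]` and aim at `C=[CH:5][O:3][n:7]1[nH][nH:4]1`. Two bonds have to be made, C5-O3 and N4-N7, and one has to go, N4-C5.
B: So the vinyl group leaves N4 and ends up on O3. What sits around the reacting atoms?
A: C5 is the inner carbon of the vinyl group. N4 carries one hydrogen and is joined to a second nitrogen, which in turn holds N7. O3 is the terminal oxygen, drawn doubly bonded to N7.
B: N4 and N7 both hang on that middle nitrogen, so joining them closes a ring of three nitrogens. And the reacting atoms themselves?
A: At the transition state C5, N4, N7 and O3 form a ring of four atoms.
B: Then the open questions. Does the ring of nitrogens close while the vinyl group is still held by N4? How long are the three bonds at the saddle point?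
A: The optimised structure has lengths of 1.82 Å for C5-O3 and 1.44 Å for N4-N7 and 1.77 Å for N4-C5 at the transition state.
B: What are the end points for those distances?
A: The path begins with an N4-C5 distance of 1.40 Å at the reactant end of the path. It ends with an N4-N7 distance of 1.43 Å at the product end of the path and a C5-O3 distance of 1.37 Å.
B: How far has each bond come, counted in bond order?
A: A word on the measure: bond orders are Wiberg bond orders in the IAO basis and charges are IAO charges, at B3LYP-D3(BJ)/def2-SVP. On that measure N4-N7 has covered 94% of the way to its product bond order at the transition state, while C5-O3 has covered 49% of the way to its product bond order.
B: And the bond that is given up?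
A: There N4-C5 has covered 48% of the way to its product bond order.
B: Which comes earlier along the whole path, ring closure or loss of the vinyl group from N4?
A: Along the path N4-N7 changes before N4-C5, and along the path C5-O3 lags behind N4-N7.
B: Is there any pause between these events?
A: The path has a single stage, and the saddle point is late.
B: What happens to the oxygen while it takes up the carbon?
A: The charge analysis shows O3 with a charge of -0.33 e at the reactant end of the path and O3 with a charge of -0.41 e at the transition state.
B: Now the energies. Which convention?
A: For the energies, what follows is electronic energy at ωB97M-V/def2-TZVP on geometries from B3LYP-D3(BJ)/def2-SVP in the gas phase wherever nothing else is named, with each barrier counted from the minimum at the reactant end of the path.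
B: How high is the climb through this ring of four?
A: The computed path has a 99.0 kcal/mol barrier in electronic energy above the minimum at the reactant end of the path at ωB97M-V/def2-TZVP//B3LYP-D3(BJ)/def2-SVP in the gas phase.
B: And where does the step end?
A: It closes with a 42.8 kcal/mol reaction energy in electronic energy between the minima at the two ends of the path at ωB97M-V/def2-TZVP//B3LYP-D3(BJ)/def2-SVP in the gas phase.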